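The ring of atoms in which the bonds change is assembled from two partners, and the reaction as drawn is `CC(C)/[CH:9]=[S+:5]/[O-:2].Clc1cccc([C:6]#[CH:3])c1>>CC(C)[C@@H:9]1[S:5][O:2][C:6](c2cccc(Cl)c2)=[CH:3]1`.

One partner, `CC(C)/[CH:9]=[S+:5]/[O-:2]`, supplies a chain of three of these atoms: C9, S5 and O2. C9 carries an isopropyl group and one hydrogen and is joined to S5 by a double bond. S5 bears a formal positive charge, and O2, at the far end of the chain, bears a formal negative charge. The other partner, `[CH:3]#[C:6]c1cccc(Cl)c1`, supplies the remaining two atoms, C6 and C3, joined by a triple bond. C6 carries the chlorophenyl group, whose chlorine stands meta to the point of attachment. C3 is the terminal carbon and carries one hydrogen.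

The chain has two ends, C9 and O2, and the triple bond has two ends, C3 and C6, so each end of the chain can meet one carbon. The labels say which meets which. In the product, `CC(C)[C@H:9]1[CH:3]=[C:6](c2cccc(Cl)c2)[O:2][S:5]1`, C9 is bonded to C3 and O2 is bonded to C6. Two bonds form in this one step, and at the saddle point the reacting atoms form a ring of five atoms.

The product as drawn carries no formal charges. S5 stands between C9 and O2, with a single bond to each, and C3-C6 is drawn as a double bond. C9 is a stereocentre in the product, bearing the isopropyl group, a hydrogen, S5 and C3. The chlorophenyl group stays on C6, and no bond within it or within the isopropyl group changes.

How high is the barrier to this step?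

No structure was relaxed in a solvent: each number there rests on single points at the gas-phase geometries and is set against the gas phase; energies are electronic, at B3LYP-D3(BJ)/def2-SVP, the barrier counted from the complex of the two partners; 0.5 kcal/mol or less counts as about the same. The calculation gives a barrier of 16.4 kcal/mol in the gas phase. Acetonitrile raises the barrier by 0.2 kcal/mol in the conductor-like model and lowers it by 0.4 kcal/mol in SMD: both count as about the same as in the gas phase. Toluene raises the barrier by 0.1 kcal/mol in the conductor-like model and lowers it by 0.2 kcal/mol in SMD: both count as about the same as in the gas phase. In the conductor-like model the barrier comes out about the same in acetonitrile and in toluene: 0.1 kcal/mol apart. The charges are IAO charges. The labelled atoms are C9, S5 and O2 of the one partner and C6 and C3 of the other; at them C9-C3 and O2-C6 form, C9-S5 drops to a single bond, and C3-C6 is drawn triple in the reactant and double in the product. Signs aside, the labelled atoms bear 0.34 e less charge at the transition state than at the reactant end of the path. In every 100 steps computed alike whose labelled atoms bear over 0.10 e less charge, signs aside, at the transition state, acetonitrile in the conductor-like model lowers the barrier in 31, raises it in 34 and leaves it about the same in 35: this step belongs to the 35 with about the same barrier; in SMD acetonitrile leaves this step's barrier about the same. With the geometries unchanged, a better level, ωB97M-V/def2-TZVP, gives this step a gas-phase barrier of 23.9 kcal/mol.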